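A: On seeing `C=CCOc1ccccc1N(C)C` and `C=CC[C@@]1(N(C)C)C=CC=CC1=O`, the forecaster thought of an allyl group moving from the ether oxygen to the neighbouring ring carbon through a chair.
B: Give me the atoms as drawn.
A: The whole step is `CN(C)[c:3]1[c:7]([O:2][CH2:5][CH:11]=[CH2:10])[cH:8][cH:13][cH:9][cH:1]1>>CN(C)[C@@:3]1([CH2:10][CH:11]=[CH2:5])[C:7](=[O:2])[CH:8]=[CH:13][CH:9]=[CH:1]1`. O2 sits on C7 and carries the allyl chain C5, C11, C10. The dimethylamino group stands on C3, next to C7. O2-C5 breaks and C3-C10 forms. The chain is turned end for end, so C5 is the free methylene end in the product.
B: And C3 has no hydrogen.
A: Right. In the product C3 bears four substituents and C7 carries a carbonyl group, so the ring is drawn as a cyclohexadienone.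
B: How did the forecaster get from there to a barrier?
A: The forecaster reasoned that the ring gives up its stabilisation and receives only a carbonyl bond in return. It mistakenly thought that the amino group, which in fact enriches the ortho and para carbons rather than its own, pushes electron density toward C3 and that this would help C3 attack C10. The barrier should therefore stay in the usual range of such rearrangements, it reasoned, and it expected a value somewhat above that of an unsubstituted ether.
B: And the geometry?
A: The forecaster expected the cleavage at oxygen to run ahead of the carbon-carbon bond formation, since oxygen would readily take up the electron pair. It guessed a length for each of the two bonds on that footing. The forecaster pictured both bonds as about equally far along, so the transition state would be central.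
B: Then the geometry. What does the chair look like at the forming bond?
A: The optimised saddle point has C3-C10 measuring 2.22 Å at the transition state, against C3-C10 measuring 1.57 Å at the product end of the path. On that distance, the blind forecast of 2.20 Å for C3-C10 at the transition state was 0.02 Å too short, which counts as a hit.
B: The breaking bond?
A: It starts with O2-C5 measuring 1.43 Å at the reactant end of the path, and the calculation finds O2-C5 measuring 2.54 Å at the transition state. The forecast of 1.95 Å for O2-C5 was 0.59 Å too short.
B: Lengths are one measure. How far have the bonds come in bond order?
A: A convention before that: the charges are IAO charges and the bond orders are of Wiberg's kind, in the IAO basis, at B3LYP-D3(BJ)/def2-SVP. The two reacting bonds show a C3-C10 bond order of 0.36 at the transition state and an O2-C5 bond order of 0.12. In terms of progress, C3-C10 has made 39% of its change in bond order, while O2-C5 has made 88% of its change in bond order. The two bonds are less evenly advanced than the forecaster guessed in picturing them as about equally far along.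
B: What of the bonds around them?
A: On the oxygen side there is a C7-O2 bond order of 1.57, and in the allyl chain a C5-C11 bond order of 1.70 beside a C11-C10 bond order of 1.29. The link between the two ring carbons involved shows a C3-C7 bond order of 1.05.
B: Does the charge on oxygen move?
A: The computed charges are -0.37 e on O2 at the reactant end of the path and -0.47 e on O2 at the transition state. For the allyl end that departs they are -0.03 e on C5 at the reactant end of the path and -0.21 e on C5 at the transition state.
B: Where on the path does all that place the saddle point?
A: Averaged, the two forming and breaking bonds have made 63% of their change in bond order on average, with a synchronicity of 0.61 at the transition state. As to its position, the blind forecast that the transition state would be central does not hold: this is a late transition state.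
B: Now the energies. State the convention.
A: Here it is: unless something else is named, an energy here is an electronic energy with zero-point energy at ωB97M-V/def2-TZVP on geometries from B3LYP-D3(BJ)/def2-SVP in the gas phase, and a barrier is counted from the minimum at the reactant end of the path. The step ends with a 12.7 kcal/mol reaction energy in electronic energy with zero-point energy between the minima at the two ends of the path at ωB97M-V/def2-TZVP//B3LYP-D3(BJ)/def2-SVP in the gas phase.
B: And the climb to the chair?
A: It comes out as a 37.0 kcal/mol barrier in electronic energy with zero-point energy above the minimum at the reactant end of the path at ωB97M-V/def2-TZVP//B3LYP-D3(BJ)/def2-SVP in the gas phase. For the height, the blind forecast of 30.0 kcal/mol for the barrier in electronic energy with zero-point energy above the minimum at the reactant end of the path at ωB97M-V/def2-TZVP//B3LYP-D3(BJ)/def2-SVP in the gas phase was 7.0 kcal/mol too low.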